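`[CH2:1]=[N+:7]=[N-:6].CCN(C)[C:2]#[N:8]`

The ring that carries every change has five atoms at the saddle point, C1, N7, N6, N8 and C2, and it comes from these two molecules: `[CH2:1]=[N+:7]=[N-:6].CCN(C)[C:2]#[N:8]>>CCN(C)[C:2]1=[N:8][N:6]=[N:7][CH2:1]1`. As drawn, from left to right, this step is a 1,3-dipolar cycloaddition of a diazo compound to a nitrile. The left-hand partner, `[CH2:1]=[N+:7]=[N-:6]`, is diazomethane, a chain of one carbon and two nitrogens. Its carbon C1 carries two hydrogens and a double bond to N7. N7 is the middle atom of the chain and bears a formal plus charge. N6 stands at the end of the chain, bears a formal minus charge and has N7 as its one neighbour. The other partner, `CCN(C)[C:2]#[N:8]`, is a nitrile with a nitrogen on its carbon. C2 is triple-bonded to N8 and single-bonded to an amino nitrogen, and that amino nitrogen carries one ethyl group and one methyl group. N8 has C2 as its one neighbour. Two bonds form, and each of them links the two molecules. C1-C2 joins the diazo carbon to the nitrile carbon. N6-N8 joins the end nitrogen of the diazo chain to the nitrile nitrogen. C1-N7 drops to a single bond. C2-N8 drops to a double bond. N7 and N6 stay bonded to each other, and that bond is drawn double on both sides of the arrow. The drawn product carries no formal charges. Its new ring holds two carbons and three nitrogens in a row, N7, N6 and N8; C1 is now a ring methylene group with its two hydrogens, and C2 bears the amino nitrogen. In this class two molecules meet at the saddle point; level, geometries and harmonic frequencies: B3LYP-D3(BJ)/def2-SVP, gas phase; both barriers count from the separated molecules. Zero-point energy is what a molecule's vibrations keep at absolute zero; a barrier takes in its change from starting point to saddle point. A correction of +1.8 kcal/mol leads from 18.1 kcal/mol in electronic energy to 19.9 kcal/mol with zero-point energy. Over 47 counted reactions of the class: a median of +1.4 kcal/mol, +0.9 kcal/mol to +1.8 kcal/mol for four in five. Among these reactions a correction of +1.4 kcal/mol brought the electronic barrier to the one with zero-point energy, within a margin of 0.5 kcal/mol, in at least four cases in five. For this reaction the sum is 19.5 kcal/mol, the computed barrier 19.9 kcal/mol: a gap of 0.4 kcal/mol, inside the margin.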